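`COC(=O)c1ccc([C:7]2=[C:8](Cl)[CH2:6][C:9](=[O:2])[CH2:3]2)cc1`

Look at the ring first. The reactant is a five-membered cyclic ketone. Its carbonyl carbon C9 carries O2 and sits between two methylene carbons, C3 and C6. C3 is bonded to C7, which bears a benzene ring with a methyl ester group at its far side. C6 is bonded to C8, which bears the chlorine, and C7 and C8 are joined by a double bond. Here is the reaction as drawn: `COC(=O)c1ccc([C:7]2=[C:8](Cl)[CH2:6][C:9](=[O:2])[CH2:3]2)cc1>>COC(=O)c1ccc([C:7]([C:8](Cl)=[CH2:6])=[CH2:3])cc1.[C-:9]#[O+:2]`.

As drawn, from left to right, this step is a cheletropic loss of carbon monoxide from a cyclic ketone to a diene.

Read off what must change. C6-C9 and C3-C9 break, and C9 leaves with O2 as carbon monoxide. C7-C3 rises to a double bond, C6-C8 rises to a double bond, C9-O2 rises to a triple bond, and C8-C7 drops to a single bond.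

From the structures alone, what would one expect? The forecaster expected one passage through one transition state and no intermediate. The forecaster judged that unsubstituted rings of this type would set the scale of the barrier, and it reasoned that the aryl group on C7 would lower it slightly. The forecaster reasoned, mistakenly, that radical character at C3 would spread through C7 onto the aryl ring; C7 is the middle carbon of that allyl unit, so the radical would spread to C8 instead. On that mistaken premise the forecaster reasoned that C6 would find a weaker stabilizer in the chlorine-bearing C8, though a radical at C6, conjugated with the aryl ring through C8 and C7, would probably be the better stabilized. It expected C3-C9 to change before C6-C9. The forecaster judged that the transition state would be central.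

Now to the calculation. Barriers are counted from the minimum at the reactant end of the path; unless something else is named they are given in electronic energy, in the gas phase, at B3LYP-D3(BJ)/def2-SVP. Bond orders are Wiberg bond orders in the IAO basis.

What shape does the path take? The blind forecast that the path would run in one stage holds: the path runs in one stage.

On the climb, look at C6-C9 and C3-C9: at 49% of the stretch of the path in which the bonds change the electronic energy at B3LYP-D3(BJ)/def2-SVP in the gas phase is 56.8 kcal/mol above the minimum at the reactant end of the path, with C6-C9 at 2.11 Å (bond order 0.44), C3-C9 at 2.06 Å (0.47).

Where does the transition state lie? The transition state comes at 52% of the stretch of the path in which the bonds change. The blind forecast that the transition state would be central holds: judged by how far the bond changes have come, the transition state is central.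

How high is the top? The climb comes out as a barrier of 57.1 kcal/mol in electronic energy above the minimum at the reactant end of the path at B3LYP-D3(BJ)/def2-SVP in the gas phase. Beside it stands a barrier of 58.0 kcal/mol in electronic energy above the minimum at the reactant end of the path at ωB97M-V/def2-TZVP//B3LYP-D3(BJ)/def2-SVP in the gas phase. On the height of the climb, the blind forecast of 44.0 kcal/mol for the barrier in electronic energy above the minimum at the reactant end of the path at B3LYP-D3(BJ)/def2-SVP in the gas phase came out 13.1 kcal/mol too low.

Do the two bonds to C9 go one after the other? The blind forecast that C3-C9 would change before C6-C9 along the path does not hold: along the path C6-C9 and C3-C9 change together. C6-C9 reaches half of its change at 47% of the stretch of the path in which the bonds change, and C3-C9 reaches half of its change at 48% of that stretch.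

Now go on past the top and look again at C6-C9 and C3-C9: at 96% of the stretch of the path in which the bonds change the electronic energy at B3LYP-D3(BJ)/def2-SVP in the gas phase is 41.6 kcal/mol above the minimum at the reactant end of the path, with C6-C9 at 2.65 Å (bond order 0.06), C3-C9 at 2.61 Å (0.07).

At 96% of that stretch the path is not yet at its end: the energy there lies 11.5 kcal/mol above the minimum at the product end of the path. The calculation gives a 30.1 kcal/mol reaction energy in electronic energy between the minima at the two ends of the path at B3LYP-D3(BJ)/def2-SVP in the gas phase. With the geometries unchanged, a better level, ωB97M-V/def2-TZVP, gives this step a reaction energy of +24.3 kcal/mol.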